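`[H]/[N:3]=[CH:7]/[CH:2]=[CH2:10].[NH2:8][CH2:4][O:12][CH3:13]`

We have two new bonds to make: H13-C10 and H8-N3. Three bonds have to break: C13-H13, C4-O12 and N8-H8. So H13 passes from C13 to C10, and H8 passes from N8 to N3. C13-O12 and C4-N8 each rise to a double bond. Along the chain of N3, C7, C2 and C10, C7-C2 rises to a double bond, and C7-N3 and C2-C10 each drop to a single bond. With C4-O12 gone, `[CH3:13][O:12][CH2:4][NH2:8]` comes apart into `[CH2:4]=[NH:8]` and `[CH2:13]=[O:12]`, and `[H]/N=C/C=C` ends as `C/C=C\N`, carrying H8 and H13.

How high is the saddle point for all these changes? And how far does that number differ from one level to another? We hold one set of structures fixed: the saddle point and the minima on both sides are optimised at B3LYP-D3(BJ)/def2-SVP, and every other level is a single point on those structures. Unless something else is named, an energy here is an electronic energy at B3LYP-D3(BJ)/def2-SVP in the gas phase, and a barrier is counted from the separated molecules.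

We take the shifts one level at a time, and the first one keeps the basis set. Going from B3LYP-D3(BJ)/def2-SVP to B3LYP/def2-SVP//B3LYP-D3(BJ)/def2-SVP, in electronic energy in the gas phase, raises the barrier, counted from the separated molecules, by 6.3 kcal/mol. Next we go to another functional and another basis set. Going from B3LYP-D3(BJ)/def2-SVP to M06-2X/def2-TZVP//B3LYP-D3(BJ)/def2-SVP, in electronic energy in the gas phase, raises the barrier, counted from the separated molecules, by 16.4 kcal/mol. One more functional on that basis set remains. Going from B3LYP-D3(BJ)/def2-SVP to ωB97M-V/def2-TZVP//B3LYP-D3(BJ)/def2-SVP, in electronic energy in the gas phase, raises the barrier, counted from the separated molecules, by 17.4 kcal/mol.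

And the barriers themselves, level by level? Keeping the structures of the saddle point and of the minima on both sides as B3LYP-D3(BJ)/def2-SVP gave them, the barrier in electronic energy above the separated molecules in the gas phase is 37.4 kcal/mol at B3LYP-D3(BJ)/def2-SVP, 43.7 kcal/mol at B3LYP/def2-SVP, 53.8 kcal/mol at M06-2X/def2-TZVP and 54.8 kcal/mol at ωB97M-V/def2-TZVP.

Now the reaction energies, in the same order of levels. For this step the calculation gives a 17.4 kcal/mol reaction energy in electronic energy between the separate, relaxed molecules of the two sides at B3LYP-D3(BJ)/def2-SVP in the gas phase. Next comes a 15.5 kcal/mol reaction energy in electronic energy between the separate, relaxed molecules of the two sides at B3LYP/def2-SVP//B3LYP-D3(BJ)/def2-SVP in the gas phase. Then we write down an 18.5 kcal/mol reaction energy in electronic energy between the separate, relaxed molecules of the two sides at M06-2X/def2-TZVP//B3LYP-D3(BJ)/def2-SVP in the gas phase. The board closes with a 16.4 kcal/mol reaction energy in electronic energy between the separate, relaxed molecules of the two sides at ωB97M-V/def2-TZVP//B3LYP-D3(BJ)/def2-SVP in the gas phase.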